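`CCC[C:7]#[N+:8][S-:6].c1ccc([C:2]#[CH:3])nc1`

Both reactions start from the same molecule, `CCC[C:7]#[N+:8][S-:6]`, with its propyl chain on C7, and both bring it to a terminal alkyne. In each reaction C7-C2 forms and S6-C3 forms in the same step, while C7-N8 and C2-C3, drawn as triple bonds in the reactants, end up as ring bonds of the product. Each product is a five-membered ring that holds one sulfur atom, one nitrogen atom and three carbon atoms. The ring runs from C7 through N8, S6, C3 and C2 back to C7, and the propyl chain stays on C7 in both products.

What varies is the group on C2 of the alkyne: a 2-pyridyl group in `[CH:3]#[C:2]c1ccccn1` and a trifluoromethyl group in `[CH:3]#[C:2]C(F)(F)F`. This group sits directly on an atom that gains a bond, and C3, the terminal carbon of the alkyne, carries a hydrogen in both reactions. Three questions open up. How high is the barrier with each group? How does each step end? And what differs at the transition state?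

For the energies, what follows is electronic energy at ωB97M-V/def2-TZVP on geometries from B3LYP-D3(BJ)/def2-SVP in the gas phase wherever nothing else is named, with each barrier counted from the separated molecules. Between the two groups, from the trifluoromethyl member to the 2-pyridyl member the barrier in electronic energy above the separated molecules at ωB97M-V/def2-TZVP//B3LYP-D3(BJ)/def2-SVP in the gas phase goes up by 1.9 kcal/mol, from 5.7 kcal/mol to 7.6 kcal/mol. The same structures, taken with the method that supplied the geometries, have their own pair of barriers: the barrier in electronic energy above the separated molecules at B3LYP-D3(BJ)/def2-SVP in the gas phase for the 2-pyridyl member, 3.0 kcal/mol, is higher than that for the trifluoromethyl member, 1.0 kcal/mol. Each step ends at its ring product, and the reaction energy in electronic energy between the separate, relaxed molecules of the two sides at ωB97M-V/def2-TZVP//B3LYP-D3(BJ)/def2-SVP in the gas phase for the trifluoromethyl member, -92.0 kcal/mol, is lower than that for the 2-pyridyl member, -87.1 kcal/mol.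

Now the transition states, each with C7-C2 and S6-C3 in the making. Bond orders are Wiberg bond orders in the IAO basis and charges are IAO charges, at B3LYP-D3(BJ)/def2-SVP. In this pair, the transition state is early in both members, and the two members are about the same in the mean share of their change in bond order that the two forming bonds have made, the charge on C7, the charge on S6 and the synchronicity, all at the transition state.

Attention turns to the alkyne carbons. C2 bears the varied group and is the alkyne end of C7-C2. What charge does it hold at the transition state? The charge on C2 at the transition state of the trifluoromethyl member, -0.16 e, is more negative than that at the transition state of the 2-pyridyl member, -0.10 e. C3 is its neighbour in the alkyne and the alkyne end of S6-C3. What charge sits there? The charge on C3 at the transition state of the 2-pyridyl member, -0.19 e, is more negative than that at the transition state of the trifluoromethyl member, -0.14 e. Does the barrier go along with the charge on C3 at the transition state? In this pair the lower barrier in electronic energy above the separated molecules at ωB97M-V/def2-TZVP//B3LYP-D3(BJ)/def2-SVP in the gas phase goes with the less negative charge on C3 at the transition state.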